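Look at what sits on the reacting atoms in `COc1ccc([S@:9]([CH2:1][CH3:5])=[O:8])cc1>>[CH2:5]=[CH2:1].COc1ccc([S:9][OH:8])cc1`. As drawn, from left to right, this step is a sulfoxide syn elimination. What do you see at the sulfur? S9 in the reactant carries three partners as drawn: O8, the methylene carbon C1 of an ethyl group, and an aryl ring with a methoxy group para to the sulfur. S9 also has a drawn configuration, so you are looking at one enantiomer of the sulfoxide. Next to C1 stands C5, the methyl end of that ethyl group, and C5 bears H5. Where does H5 go? It passes from C5 to O8: H5-C5 breaks and H5-O8 forms. What happens at the other end of the ethyl group? C1-S9 breaks, and the chain leaves the sulfur. S9-O8 drops to a single bond; C5-C1 rises to a double bond, and those two carbons come away as ethene. The other product is the sulfenic acid, with S9 bound to the aryl ring and to O8. The structures are the gas-phase ones throughout, and a solvent model is laid on them in single-point calculations; every barrier is taken from the reactant at its lowest located minimum; the level is B3LYP-D3(BJ)/def2-SVP throughout, and the kind of energy is electronic. In the gas phase this step's barrier is 24.3 kcal/mol; in a conductor-like polarizable continuum model of acetonitrile it is 27.0 kcal/mol: a change of +2.7 kcal/mol. In the class as counted, 106 steps, this change of medium moves the barrier by +2.0 kcal/mol in the median; +0.8 kcal/mol to +3.0 kcal/mol covers eight of ten steps; this step, itself counted, lies within that span. Where a further step of this class comes in, the barrier in the conductor-like model of acetonitrile is estimated as the one in the gas phase plus 2.0 kcal/mol, the margin being 1.2 kcal/mol (so far does the span reach from its median); the margin is as wide as the shift scatters in the class and says nothing of a model's accuracy; the margin of this class is larger than half of its median shift (1.2 kcal/mol against 2.0 kcal/mol): in eight of ten counted steps the barrier shifts the same way, by +0.8 kcal/mol at one end and +3.0 kcal/mol at the other. With this step's own numbers the rule reads 24.3 kcal/mol plus 2.0 kcal/mol, or 26.3 kcal/mol; computed in the conductor-like model of acetonitrile, the barrier is 27.0 kcal/mol, a distance of 0.7 kcal/mol, inside the margin; with nothing added the gap would be 2.7 kcal/mol. This step's gas-phase barrier is better taken from ωB97M-V/def2-TZVP, which on the same geometries gives 36.4 kcal/mol.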